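The forecaster's first thought on seeing the structures: a reactive, electron-rich dipole should be facing a halogenated alkyne. Drawn out, with the reacting atoms labelled, the step is `C[C:2]#[N+:8][N-:4]c1ccccc1.Br[C:9]#[CH:3]>>C[c:2]1[n:8][n:4](-c2ccccc2)[c:9](Br)[cH:3]1`. The step drawn here, read from left to right, is a 1,3-dipolar cycloaddition of a nitrile imine to an alkyne. Partner A is `C[C:2]#[N+:8][N-:4]c1ccccc1`, which bears C2, N4 and N8, and partner B is `[CH:3]#[C:9]Br`, which bears C3 and C9.

Reading the drawing before anything else. In the chain of the dipole, C2 carries the methyl group and is triple-bonded to N8. N8 is joined to N4, and N4 carries the phenyl ring. N8 has the formal positive charge and N4 the formal negative one. In the alkyne, C3 carries the hydrogen and C9 the bromine. Two bonds form: C2-C3 and N4-C9. The drawn product has a five-membered ring.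

Now the forecast. The forecaster reasoned that the frontier orbitals of the two partners should lie close in energy. It also reasoned that the linear alkyne and the dipole at N8 would both have to bend, and that this should keep the barrier from vanishing. The forecaster judged C2 to be the more nucleophilic terminus of the dipole. The forecaster also judged C3 to be the more accessible and more electrophilic end of the alkyne, since bromine on C9 should polarize the triple bond and shield C9. C2-C3 was therefore expected to be the shorter of the two forming bonds at the transition state. The forecaster argued that the phenyl on N4 and the bromine on C9 should both delay the N4-C9 closure. Last, the forecaster reasoned that a strongly exothermic step from a high-energy dipole should reach its transition state early, with both forming bonds still long and the ring far from closed.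

On to the calculation. The path has a single stage. The geometry of the saddle point comes next, one forming bond at a time. The optimised structure has C2-C3 measuring 2.33 Å at the transition state. The forecast of 2.15 Å for C2-C3 is 0.18 Å shorter than the calculated value. Now the other closing contact. The same structure has N4-C9 measuring 2.58 Å. The forecast of 2.55 Å for N4-C9 is 0.03 Å shorter than the calculated value and counts as a hit. For scale, the computed path ends with C2-C3 measuring 1.42 Å at the product end of the path and N4-C9 measuring 1.37 Å.

The orbitals of the separate molecules are worth a line. The calculation places the HOMO of partner A at -5.4 eV at B3LYP-D3(BJ)/def2-SVP and the LUMO of partner A at -1.0 eV at B3LYP-D3(BJ)/def2-SVP. Beside these stand the HOMO of partner B at -7.4 eV at B3LYP-D3(BJ)/def2-SVP and the LUMO of partner B at 0.0 eV at B3LYP-D3(BJ)/def2-SVP. On the two possible pairings, the gap from the HOMO of partner A to the LUMO of partner B at B3LYP-D3(BJ)/def2-SVP, 5.4 eV, is smaller than the gap from the HOMO of partner B to the LUMO of partner A at B3LYP-D3(BJ)/def2-SVP, 6.5 eV.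

Now the height of the climb, with one line on the setting ahead of it. The setting, unless another is named: electronic energy, ωB97M-V/def2-TZVP//B3LYP-D3(BJ)/def2-SVP, the gas phase, with a barrier measured from the complex of the two partners. Reshaping partner A into its form at the saddle point comes with an electronic distortion energy of partner A of 7.6 kcal/mol at B3LYP-D3(BJ)/def2-SVP in the gas phase. Partner B comes with an electronic distortion energy of partner B of 6.0 kcal/mol at B3LYP-D3(BJ)/def2-SVP in the gas phase. Once the two are distorted, they feel an electronic interaction energy of -9.9 kcal/mol between the two distorted partners at the transition state at B3LYP-D3(BJ)/def2-SVP in the gas phase. Counted from the separated molecules, the calculation shows a 3.6 kcal/mol barrier in electronic energy above the separated molecules at B3LYP-D3(BJ)/def2-SVP in the gas phase. Counted from the complex, it shows a 10.6 kcal/mol barrier in electronic energy above the complex of the two partners at ωB97M-V/def2-TZVP//B3LYP-D3(BJ)/def2-SVP in the gas phase. The blind forecast of 12.0 kcal/mol for the barrier in electronic energy above the complex of the two partners at ωB97M-V/def2-TZVP//B3LYP-D3(BJ)/def2-SVP in the gas phase lies 1.4 kcal/mol over the calculated value and counts as a hit. The step as a whole carries a reaction energy of -108.7 kcal/mol in electronic energy between the minima at the two ends of the path at ωB97M-V/def2-TZVP//B3LYP-D3(BJ)/def2-SVP in the gas phase.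

That leaves the electronic state of the saddle point. Bond orders are Wiberg bond orders in the IAO basis and charges are IAO charges, at B3LYP-D3(BJ)/def2-SVP. Charge moves between the molecules first: partner A has given up 0.07 e of charge at the transition state, and partner B has taken up 0.07 e of charge at the transition state. What about the atoms at the dipole's carbon end? The path starts with C2 with a charge of -0.03 e at the reactant end of the path, and the saddle point has C2 with a charge of 0.06 e at the transition state.

How far have the bonds come? The forming pair shows C2-C3 with a bond order of 0.21 and N4-C9 with a bond order of 0.14. The two bonds of the drawn multiple links show C2-N8 with a bond order of 2.13 and C3-C9 with a bond order of 2.63. C2-C3 has covered 16% of the way to its product bond order. For the other forming bond, N4-C9 has covered 11% of the way to its product bond order. The computed structure has a synchronicity of 0.83 at the transition state. The two forming bonds have made 14% of their change in bond order on average at the transition state. The blind forecast that the transition state would be early holds: the transition state is early.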